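The groups on and next to the reacting atoms can be read off the reaction as drawn: `Clc1ccc(/[CH:3]=[S+:5]/[O-:4])cc1.C[C:8]#[CH:7]>>C[C:8]1=[CH:7][C@H:3](c2ccc(Cl)cc2)[S:5][O:4]1`. As drawn, from left to right, this step is a 1,3-dipolar cycloaddition of a sulfine (a thiocarbonyl oxide) to an alkyne. In the sulfine, C3 carries one hydrogen and a phenyl ring, and that ring bears a chlorine atom para to C3. C3 is joined to S5 by a double bond, and S5 is joined to O4 by a single bond. S5 bears a formal positive charge, O4 bears a formal negative charge, and neither carries a further group. The alkyne has two different ends: C7 is its terminal carbon and carries one hydrogen, C8 carries a methyl group, and a triple bond joins the two. Two new bonds form, and each joins the two molecules. C3-C7 forms between the sulfine carbon and the hydrogen-bearing alkyne carbon. O4-C8 forms between the sulfine oxygen and the methyl-bearing alkyne carbon. As drawn, no bond breaks. C3-S5 drops to a single bond. C7-C8 goes from a triple bond to a double bond. O4 and S5 are drawn joined by a single bond on both sides of the arrow, and the product shows no formal charge on either atom. At the saddle point the reacting atoms C3, S5, O4, C8 and C7 form a ring of five atoms. The product as drawn holds a ring of five atoms, read around as C3, S5, O4, C8 and C7. Within it, C8 bears the methyl group, has a single bond to O4 and has a double bond to C7. C7 keeps its hydrogen. C3 keeps its hydrogen and its chlorine-bearing phenyl ring, has single bonds to S5 and C7, and is drawn as a stereocentre. S5 stands between C3 and O4 and carries no substituent. The methyl group and the chlorine-bearing phenyl ring lie outside the ring. Energies are electronic, at B3LYP-D3(BJ)/def2-SVP in the gas phase, counted from the complex of the two partners; how far a bond has come means the share made of its change in Wiberg bond order between the path's two ends. 17.2 kcal/mol is the barrier, -54.9 kcal/mol the reaction energy. At the saddle point C3-C7 measures 2.14 Å (bond order 0.37) and O4-C8 measures 2.24 Å (bond order 0.26). On the mean the two forming bonds have come 30% of their way at the saddle point; the 405 steps of its class computed alike show a median of 30%, eight of ten between 28% and 31%: this step lies at that median. These steps split at their median reaction energy, -57.5 kcal/mol: the more downhill half has its saddle points at a median of 29%, the other half at 30%: in this class the two halves do not part clearly; this step is of the less downhill half. Three classes, computed alike and ordered by their median reaction energies, each with that median and, behind it, the median of how far the bonds have come at its saddle points: this step's own class, 405 steps: -57.5 kcal/mol, 30%; 251 steps of the kind a [2+2] cycloaddition of two ketenes to a 4-alkylidene beta-lactone (the diketene type): -30.8 kcal/mol, 33%; 210 steps of the kind a Diels-Alder reaction of an azine with an alkene: -7.0 kcal/mol, 42%. A basis as small as def2-SVP describes oxidised sulfur poorly. With the geometries unchanged, a better level, ωB97M-V/def2-TZVP, gives this step a barrier of 23.1 kcal/mol and a reaction energy of -48.7 kcal/mol. At ωB97M-V/def2-TZVP the median reaction energy for this step's class would be about -50 kcal/mol in place of -57.5 kcal/mol. At ωB97M-V/def2-TZVP the median reaction energy for the Diels-Alder reaction of an azine with an alkene would be about -13 kcal/mol in place of -7.0 kcal/mol.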